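Student: How high is the barrier when this azide adds to this alkyne, and what does the transition state look like?

Let us begin with what a forecaster had in hand. It saw the two drawn molecules, the product, the bonds that change, the level and the medium; it saw nothing that comes out of a calculation. The reaction is `Fc1ccc([N:2]=[N+:6]=[N-:5])cc1.C[C:9]#[C:4]CO>>C[c:9]1[n:2](-c2ccc(F)cc2)[n:6][n:5][c:4]1CO`, and partner A is `[N-:5]=[N+:6]=[N:2]c1ccc(F)cc1`, which bears N2, N5 and N6, and partner B is `C[C:9]#[C:4]CO`, which bears C4 and C9. Read from the drawing, N2 carries the fluorophenyl ring, N6 is the middle nitrogen and N5 the terminal one. On the other molecule, C9 carries the methyl group and C4 the hydroxymethyl group. N2-C9 forms and N5-C4 forms, so a triazole ring of five atoms closes.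

Now the reasoning from the structures alone. The forecaster reasoned that the ring would close in one pass, with no catalyst and no charged intermediate. It thought that all the substituents were mild in their electronic effect. The forecaster judged the methyl and hydroxymethyl groups to be about neutral, so it expected a poor orbital match in both directions and a barrier typical of uncatalysed additions to unactivated internal alkynes. The cost of bringing two molecules together was expected to come on top of the electronic barrier. On the geometry, the forecaster argued that the terminal nitrogen would close its bond a little ahead on a nearly symmetric alkyne, so it expected N5-C4 to be the shorter of the two distances. Both reactants should be only mildly distorted at partial bond formation, and the forecaster pictured the transition state as central.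

Then comes the calculation, starting with the geometry. In it, the path has a single stage, and the reacting atoms form a ring of five atoms at the saddle point, which has a single imaginary frequency of 386i cm-1. The optimised saddle point has N2-C9 at 2.30 Å at the transition state. On that distance, the forecast of 2.27 Å for N2-C9 was 0.03 Å too short, which counts as a hit. The other new contact appears as N5-C4 at 2.11 Å. The forecast of 2.15 Å for N5-C4 was 0.04 Å too long, which counts as a hit. For scale, the finished ring has N2-C9 at 1.37 Å at the product end of the path and N5-C4 at 1.36 Å.

How high is the climb? A convention is needed before any energy: what follows is free energy (low modes after Grimme, 1 M) at ωB97M-V/def2-TZVP on geometries from B3LYP-D3(BJ)/def2-SVP in the gas phase wherever nothing else is named, with each barrier counted from the separated molecules. Split into its parts, the 20.0 kcal/mol of electronic energy to distort partner A, the 9.6 kcal/mol of electronic energy to distort partner B and the electronic interaction energy of -17.1 kcal/mol between them add up to the barrier of 12.5 kcal/mol in electronic energy above the separated molecules at B3LYP-D3(BJ)/def2-SVP in the gas phase. How the free-energy barrier depends on the functional is worth seeing too: on the geometries optimised at B3LYP-D3(BJ)/def2-SVP, the saddle point's and those of the minima on both sides, the barrier in free energy (low modes after Grimme, 1 M) above the separated molecules in the gas phase comes to 25.7 kcal/mol at B3LYP-D3(BJ)/def2-SVP, 26.0 kcal/mol at PBE0-D3(BJ)/def2-SVP, 31.8 kcal/mol at ωB97X-D/6-311+G(d,p), 30.4 kcal/mol at ωB97X-D/def2-SVP and 32.4 kcal/mol at ωB97M-V/def2-TZVP. The value to keep is a barrier in free energy (low modes after Grimme, 1 M) above the separated molecules at ωB97M-V/def2-TZVP//B3LYP-D3(BJ)/def2-SVP in the gas phase that comes to 32.4 kcal/mol. Against this number, the blind forecast of 30.0 kcal/mol for the barrier in free energy (low modes after Grimme, 1 M) above the separated molecules at ωB97M-V/def2-TZVP//B3LYP-D3(BJ)/def2-SVP in the gas phase was 2.4 kcal/mol too low. The product side lies at a reaction energy of -54.2 kcal/mol in free energy (low modes after Grimme, 1 M) between the separate, relaxed molecules of the two sides at ωB97M-V/def2-TZVP//B3LYP-D3(BJ)/def2-SVP in the gas phase.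

What remains is how far the bonds have come at the saddle point. A word on definitions: charges are IAO charges and bond orders are Wiberg bond orders in the IAO basis, at B3LYP-D3(BJ)/def2-SVP. Taken bond by bond, N2-C9 has made 19% of its change in bond order at the transition state, and N5-C4 has made 24% of its change in bond order. The calculation also finds that on average the two forming bonds stand at 21% of their change in bond order. Regarding where the saddle point lies along the path, the blind forecast that the transition state would be central does not hold: the transition state is early.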